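A: Take the ring of reacting atoms at the transition state: six atoms in a chair, from the reaction `c1coc(/[CH:9]=[CH:2]\[O:8][CH2:5][CH:1]=[CH2:7])c1>>c1coc([C@H:9]([CH2:7][CH:1]=[CH2:5])[CH:2]=[O:8])c1`.

B: Which six?

A: Walk along the reactant. C9 carries the furan ring and a hydrogen, and it is double-bonded to C2. C2 carries O8, O8 carries the methylene carbon C5, C5 is bonded to C1, and C1 is double-bonded to the terminal methylene carbon C7.

B: So C9 and C7 are the two ends of that chain. What happens between them?

A: C9-C7 forms, and at the opposite side of the chain O8-C5 breaks. One bond forms and one breaks, and the two double bonds of the chain change places.

B: Where do they go?

A: C2-O8 rises to a double bond and C5-C1 rises to a double bond. C9-C2 drops to a single bond and C1-C7 drops to a single bond.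

B: What does that make of the product?

A: The product `[CH2:5]=[CH:1][CH2:7][C@H:9]([CH:2]=[O:8])c1ccco1` has an aldehyde group, with C2 as its carbon and O8 as its oxygen. C9 now bears four different groups: the furan ring, a hydrogen, the aldehyde carbon C2 and the allyl group. That allyl group is attached through C7, and C5 is its new terminal methylene carbon.

B: And the furan ring, with its five atoms?

A: It keeps its bonds as drawn, and it is the one ring of the product.

B: How high does the calculation put this step?

A: Energies are electronic, at B3LYP-D3(BJ)/def2-SVP; the barrier is counted from the minimum at the reactant end of the path; each number in a solvent rests on single points at the gas-phase geometries and is set against the gas phase; 0.5 kcal/mol or less counts as about the same. The calculation finds a barrier of 24.8 kcal/mol in the gas phase for the rearrangement.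

B: C9 carries the furan ring on both sides of the arrow. With the conductor-like model, acetonitrile lowers the barrier by 0.1 kcal/mol; toluene leaves it unchanged to the tenth of a kcal/mol: both count as about the same as in the gas phase.

A: C2 carries O8 on both sides of the arrow as well. With SMD, acetonitrile raises the barrier by 0.3 kcal/mol; toluene raises it by 0.1 kcal/mol: both count as about the same as in the gas phase.

B: For each solvent the two continuum models, the conductor-like one and SMD, give barriers within 0.5 kcal/mol of each other.

A: By charge is meant the IAO charge. The labelled atoms are C9, C2, O8, C5, C1 and C7 of the chain as drawn, and at them C9-C7 forms, O8-C5 breaks, C2-O8 and C5-C1 rise to double bonds, and C9-C2 and C1-C7 drop to single bonds.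

B: The labelled atoms bear 0.22 e more charge, whatever its sign, at the transition state than at the reactant end of the path.

A: In every 100 steps computed alike whose labelled atoms bear over 0.10 e more charge, signs aside, at the transition state, acetonitrile in the conductor-like model lowers the barrier in 64, raises it in 16 and leaves it about the same in 20: this step belongs to the 20 with about the same barrier; in SMD acetonitrile leaves this step's barrier about the same.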